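What sits on the reacting atoms? In `C=[C:5](C)[NH2:1]` the carbon C5 bears the amino nitrogen N1, a methyl group and a double bond to a terminal methylene. In `C/[CH:2]=[CH:6]\N` the two alkene carbons are C2 and C6; C2 bears a methyl group and C6 bears an amino group of its own.

Which bonds have to change to give `C=[C:5](C)[CH:6](N)[CH:2](C)[NH2:1]`? C5-C6 forms and N1-C2 forms, while C5-N1 breaks. C6-C2 drops to a single bond. The methylene double bond at C5 is drawn the same on both sides. The four reacting atoms C5, C6, C2 and N1 make a ring of four at the saddle point, so the amino group is handed from one carbon to another while a carbon-carbon bond is made beside it.

What would one expect from the structures alone? The forecaster reasoned that a four-centre exchange of this kind has no favourable orbital match, and it reasoned that both alkene carbons would have to turn from planar to tetrahedral at once. The forecaster therefore expected a barrier above that of an ordinary nucleophilic addition. The forecaster argued that the amino group on C6 would feed its lone pair into the alkene, and mistakenly took this to make C6 the carbon best able to reach for C5, whereas such donation makes C2 the nucleophilic carbon. To the forecaster C2 was not an electrophilic carbon, so the nitrogen-carbon bond was expected to be the longer and less developed of the two new contacts. The carbon-carbon bond was expected to be the more developed one.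

How long are the three bonds at the saddle point? The calculation gives C5-C6 at 2.04 Å and N1-C2 at 1.77 Å and C5-N1 at 1.51 Å at the transition state. On the carbon-carbon distance: the forecast of 2.05 Å for C5-C6 is 0.01 Å longer than the calculated value and counts as a hit. On the nitrogen-carbon distance: the forecast of 2.25 Å for N1-C2 is 0.48 Å longer than the calculated value.

How far has each bond changed there? A word on the measure comes beforehand: bond orders are Wiberg bond orders in the IAO basis and charges are IAO charges, at B3LYP-D3(BJ)/def2-SVP on the data set's geometries. On the two new bonds: C5-C6 stands at 44% of its change in bond order at the transition state, and N1-C2 stands at 60% of its change in bond order. On the bond that has to go: C5-N1 stands at 21% of its change in bond order. Set against the new nitrogen-carbon bond, at the transition state, N1-C2 is further along than C5-N1. The former alkene bond shows a bond order of 1.15 for C6-C2 at the transition state. On the comparison of the two new bonds: the blind forecast that C5-C6 would be further along than N1-C2 at the transition state has the numbers leaning against it: they put N1-C2 ahead, though not by enough on every measure for a firm call.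

Where does the saddle point stand between the two sides? By the calculation, the three forming and breaking bonds have made 41% of their change in bond order on average at the transition state, and this is a central transition state. The spread among the bonds is expressed by a synchronicity of 0.75 at the transition state.

Where does the charge sit in the ring? The calculation puts N1 with a charge of -0.32 e at the transition state and C6 with a charge of -0.20 e. The other two ring atoms are C5 with a charge of 0.13 e and C2 with a charge of 0.01 e.

How high is the barrier? The convention for the energies is this: unless something else is named, an energy here is an electronic energy at B3LYP-D3/TZVP in the gas phase, and a barrier is counted from the separate reactants, each as the data set optimised it on its own. Bond orders and charges are ours, at B3LYP-D3(BJ)/def2-SVP on the geometries of the RGD1 data set; the energies are that set's own, at B3LYP-D3/TZVP; the set assigned the saddle point to this reaction with a trained classifier, and it reports no path followed from it at a DFT level. For this four-membered arrangement the calculation gives a 63.8 kcal/mol barrier in electronic energy at B3LYP-D3/TZVP in the gas phase (above the separate reactants, each as the data set optimised it on its own). On the height: the blind forecast of 48.0 kcal/mol for the barrier in electronic energy at B3LYP-D3/TZVP in the gas phase (above the separate reactants, each as the data set optimised it on its own) lies 15.8 kcal/mol under the calculated value.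

How do the two sides compare? The calculation gives a reaction energy in electronic energy at B3LYP-D3/TZVP in the gas phase (between the molecules of the two sides, each as the data set optimised it on its own) that comes to -11.6 kcal/mol. For the way back from the diamine it gives a reverse barrier in electronic energy at B3LYP-D3/TZVP in the gas phase (above the product as the data set optimised it on its own) that comes to 75.4 kcal/mol.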